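What could the forecaster see? I list it. The two drawn structures, the bonds that change, the method and the medium. What it had no sight of: any length, any bond order, any energy of the calculation.

I read the drawings myself. The reactant is `N/[C:5](=[CH:3]\O)[CH2:2][CH:1]=O`. The product is `N[C:5]([CH:3](O)[CH:1]=O)=[CH2:2]`. C1 is the aldehyde carbon. In the reactant it hangs on the methylene carbon C2. In the product it hangs on C3, the carbon that bears the hydroxyl group. C5 bears the amino group and is bonded to both C2 and C3. So C3-C1 forms. C2-C1 breaks. C2-C5 rises to a double bond. C5-C3 drops to a single bond. The reacting atoms C1, C2, C5 and C3 make a ring of four.

Now the forecaster's reasoning. The forecaster pictured the aldehyde carbon bridging the two outer carbons of the three-carbon frame. It reasoned that this carbon could not keep good overlap with both of them. Both partial bonds should therefore be stretched a good deal. The forecaster thought the amino and hydroxyl groups would help somewhat. Even so, it expected a costly step, dearer than a proton shift would be. The forecaster judged that the product should be somewhat less stable than the reactant. That should tip the saddle point a little toward the product side, and the forming bond was expected to be slightly the shorter of the two. The forecaster concluded that the bridging shape would keep things balanced, so the guess was a central transition state.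

I turn to the geometry at the saddle point. The calculation gives lengths of 1.82 Å for C3-C1 and 1.83 Å for C2-C1 at the transition state. How far has each bond come? I fix the terms: bond orders are Wiberg bond orders in the IAO basis and charges are IAO charges, at B3LYP-D3(BJ)/def2-SVP on the data set's geometries. The calculation gives a bond order of 0.60 for C3-C1 at the transition state and a bond order of 0.61 for C2-C1. On each bond's share: C3-C1 has made 63% of its change in bond order, and C2-C1 has made 39% of its change in bond order. On the average: the two forming and breaking bonds have made 51% of their change in bond order on average.

Now I need energies. The convention: what follows is electronic energy at B3LYP-D3/TZVP in the gas phase wherever nothing else is named, with each barrier counted from the reactant as the data set optimised it on its own. The energies are the RGD1 data set's own, at B3LYP-D3/TZVP; the set assigned the saddle point to this reaction with a trained classifier and reports no path followed from it at a DFT level; bond orders and charges are ours, at B3LYP-D3(BJ)/def2-SVP on the data set's geometries. For the forward direction the calculation gives a barrier of 46.5 kcal/mol in electronic energy at B3LYP-D3/TZVP in the gas phase (above the reactant as the data set optimised it on its own). Between the two sides it gives a reaction energy of -1.6 kcal/mol in electronic energy at B3LYP-D3/TZVP in the gas phase (between the molecules of the two sides, each as the data set optimised it on its own). For the way back it gives a 48.1 kcal/mol reverse barrier in electronic energy at B3LYP-D3/TZVP in the gas phase (above the product as the data set optimised it on its own).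

I go through the guesses one at a time. On the height: the blind forecast of 40.0 kcal/mol for the barrier in electronic energy at B3LYP-D3/TZVP in the gas phase (above the reactant as the data set optimised it on its own) came out 6.5 kcal/mol too low. On the position of the saddle point: the blind forecast that the transition state would be central holds: the saddle point is central. On the forming bond: the blind forecast of 2.15 Å for C3-C1 at the transition state came out 0.33 Å too long. On the breaking bond: the forecast of 2.20 Å for C2-C1 came out 0.37 Å too long.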